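`[N-:1]=[N+:8]=[O:2].COC(OC)[C:9](C)=[CH2:4]`

The ring of atoms in which the bonds change holds five atoms, O2, N8, N1, C4 and C9, in the reaction `[N-:1]=[N+:8]=[O:2].COC(OC)[C:9](C)=[CH2:4]>>COC(OC)[C@:9]1(C)[O:2][N:8]=[N:1][CH2:4]1`. One partner is nitrous oxide, a chain of three atoms with N8 in the centre, O2 at one end and N1 at the other. As drawn, N8 carries a formal positive charge and N1 a formal negative charge, and N8 is doubly bonded to each end atom. The other partner is an alkene whose double bond joins C9 to C4. C4 is a methylene end with two hydrogens. C9 carries a methyl group and a dimethoxymethyl group, the carbon of which holds two methoxy groups and one hydrogen. The oxygen end of the chain attacks the substituted alkene carbon as O2-C9 forms, and the nitrogen end attacks the methylene end as N1-C4 forms. C9-C4 drops to a single bond, and O2-N8 drops to a single bond. The two new bonds close a ring of five atoms in the product, where C9 now bears O2, C4 now bears N1, and the formal charges on N1 and N8 are gone.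

The numbers of 32 reactions of our own computing, each, as drawn, a 1,3-dipolar cycloaddition of nitrous oxide to an alkene, stand together on a card (a summary in numbers, counted over reactions of one class) of this reaction's class; they all pair nitrous oxide with N-allylmaleimide, or a monosubstituted or 1,1-disubstituted alkene; where a reaction has more than one path, the card counts the one that bonds the substituted carbon of the alkene to the oxygen end of the dipole. A barrier counts from the separated molecules; all energies are electronic, at ωB97M-V/def2-TZVP//B3LYP-D3(BJ)/def2-SVP in the gas phase. The card's barriers have a median of 27.8 kcal/mol; eight of ten lie between 27.0 kcal/mol and 28.4 kcal/mol. For a member left out, the estimate by the others' median lies 0.6 kcal/mol from its calculated barrier on the mean; it comes within two kcal/mol for 97% of the members. The estimate for this reaction is 27.8 kcal/mol: the median of the members beside it. This reaction's barrier from the calculation itself is 27.0 kcal/mol. The range of eight in ten of the card's barriers has this one at its lower edge, within 0.1 kcal/mol of that end. Estimate and calculation lie 0.8 kcal/mol apart, the estimate too high; on the mean the card errs by 0.6 kcal/mol, so this miss is the larger. At the saddle point, in eight of ten of the card's reactions O2-C9 measures between 2.11 Å and 2.23 Å; the card's estimate is 2.13 Å, the calculated length 2.12 Å; in eight of ten of the card's reactions N1-C4 measures between 1.91 Å and 2.01 Å; the card's estimate is 1.97 Å, the calculated length 1.99 Å.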